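Let us start with what sits on the reacting atoms in `N[C:9]1=[C:8](O)C[CH:5]=[N:7]O1`. C9 carries an amino group and the ring oxygen. C8 carries a hydroxyl group and is joined to the methylene carbon. C5 bears one hydrogen and is joined to that same methylene carbon. N7 is bonded to the ring oxygen. The ring as drawn has six members, and both double bonds lie inside it.

The product is `N[C@:9]12O[N:7]1[C@H:5]1C[C@:8]12O`. C8-C5 forms and C9-N7 forms. C9-C8 drops to a single bond, and C5-N7 drops to a single bond. The four reacting atoms make a ring of four atoms at the transition state.

What would one expect from the drawing alone? The forecaster reasoned that the amino and hydroxyl groups push electron density toward C8, but it was mistaken about the hydroxyl, which sits on C8 and pushes pi density toward C9. It reasoned that C5 would be the electrophilic end of the other double bond, so C8 should attack C5 at the outset. The forecaster pictured C9 then swinging onto N7 once the carbon-carbon bond was largely built, so the path should have one transition state but two distinguishable stages. The forecaster argued that the product is a cage of small rings and that both pi bonds must be given up, so the transition state should lie late. It reasoned that nothing assists the step, no leaving group and no solvent, so the barrier should be very high.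

Now we walk the path, and we fix our conventions beforehand. For the energies, the level is B3LYP-D3(BJ)/def2-SVP in the gas phase and the energies are given in electronic energy, unless something else is named; a barrier is counted from the minimum at the reactant end of the path. For the bonds, bond orders are Wiberg bond orders in the IAO basis and charges are IAO charges.

We look at the two new contacts across the ring near the start of the stretch: 2% into the stretch of the path in which the bonds change, the electronic energy at B3LYP-D3(BJ)/def2-SVP in the gas phase stands at 24.6 kcal/mol above the minimum at the reactant end of the path; C8-C5 is 2.14 Å long (bond order 0.11), C9-N7 is 2.30 Å long (0.05).

Next we ask where the same two contacts stand near the product end of the stretch. There, 97% into that stretch the energy stands at 67.9 kcal/mol; C8-C5 is 1.49 Å long (bond order 0.95), C9-N7 is 1.63 Å long (0.74).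

Which of the two bonds takes the lead? Turning to the sequence: the blind forecast that C8-C5 would change before C9-N7 along the path holds: along the path C9-N7 lags behind C8-C5.

Does that make separate stages? The forecast that the path would run in two stages does not hold: the path has a single stage.

Where does the saddle point sit on this stretch? In the calculation, the transition state lies at 77% of the stretch of the path in which the bonds change. On its position, the blind forecast that the transition state would be late holds: judged by how far the bond changes have come, the transition state is late.

How high is the top? For this step the calculation gives a 75.0 kcal/mol barrier in electronic energy above the minimum at the reactant end of the path at B3LYP-D3(BJ)/def2-SVP in the gas phase. Beside it we write a 68.2 kcal/mol barrier in electronic energy above the minimum at the reactant end of the path at ωB97M-V/def2-TZVP//B3LYP-D3(BJ)/def2-SVP in the gas phase. As for the height, the blind forecast of 54.0 kcal/mol for the barrier in electronic energy above the minimum at the reactant end of the path at B3LYP-D3(BJ)/def2-SVP in the gas phase was 21.0 kcal/mol too low.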